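Note to self, drawing before numbers: `[O-:4][c:7]1nc(N)nc2c1[nH]c(Nc1cnccc1)n2.[CH3:9][Cl:1]>>n1c(n[c:7]([O:4][CH3:9])c2c1nc(Nc1cnccc1)[nH]2)N.[Cl-:1]`. In the substrate O4 bears the negative charge and is bonded to ring carbon C7. The neighbours of C7 are a ring nitrogen and a ring-fusion carbon. The substrate has a six-membered ring fused to a five-membered ring; the six-membered ring bears an amino group, and the five-membered ring bears an amine nitrogen linked to a pyridine ring. In the chloromethane C9 carries three hydrogens and Cl1. Between the two sides, O4-C9 forms and C9-Cl1 breaks, and in the products Cl1 is chloride.

The drawing shows an SN2 attack on an alkyl halide by an aryloxide.

How high is the saddle point between these two sides? And is that one number, or does it change with the kind of energy and with the zero of the count? Convention for these notes: gas-phase electronic energy is meant, counted from the isolated molecules, save where noted. Both energies and geometries were produced by OrbMol v2 (a neural network potential). The calculation puts this step at a barrier of 6.7 kcal/mol, in electronic energy, above the separated molecules. The path began from a single initial conformer.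

Now the kind of energy. Low modes after Grimme, for later reference: each vibration's entropy is placed between that of a harmonic oscillator and that of a free rotor, the softer the vibration the closer to the rotor, while zero-point energy and enthalpy stay harmonic. On the scale of free energy (low modes treated after Grimme, 1 atm and 298 K), the barrier counted from the separated molecules is 13.3 kcal/mol above its value in electronic energy. The step then carries a barrier of 20.0 kcal/mol, in free energy, above the isolated molecules.

Next question: which zero is used for the count, and how far apart do the two zeros lie? From the complex of both partners the electronic barrier is 10.4 kcal/mol higher than from the isolated molecules. Written out, this step has a barrier of 17.1 kcal/mol, in electronic energy, above the complex of the two partners. The free-energy counterpart is a barrier of 19.0 kcal/mol, in free energy, above the two partners' complex. The potential was fitted to ωB97M-V/def2-TZVPD.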